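`COC(OC)c1ccc(-[c:6]2[n:3][s:4][c:2](=O)[o:7]2)cc1`

Let us start with what hangs on the ring. C6 carries the aryl ring, and the para position of that aryl ring bears a carbon with two methoxy groups and one hydrogen. C2 carries the carbonyl oxygen and stands between S4 and O7. N3 links C6 to S4. The ring as drawn has five atoms. Here is the step on the board: `COC(OC)c1ccc(-[c:6]2[n:3][s:4][c:2](=O)[o:7]2)cc1>>COC(OC)c1ccc([C:6]#[N+:3][S-:4])cc1.O=[C:2]=[O:7]`. As drawn, from left to right, this step is a loss of carbon dioxide from a 1,3,4-oxathiazol-2-one to a nitrile sulfide.

Reading the two sides, we see that C6-O7 breaks and S4-C2 breaks. C6-N3 rises to a triple bond and C2-O7 rises to a double bond.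

How high should this climb be, seen from the structures alone? The forecaster reasoned that breaking two ring bonds at once would be costly. It expected the ring to lose its delocalization before the triple bond and the carbon dioxide had formed. For the overall energy, the forecaster reasoned that carbon dioxide would be a strong driving force. It argued that the nitrile sulfide would be a reactive, high-energy dipole working against that. The forecaster concluded that the dipole would outweigh the small molecule in electronic energy.

Now we fix our terms: the level is ωB97M-V/def2-TZVP//B3LYP-D3(BJ)/def2-SVP in the gas phase and the energies are given in electronic energy, unless something else is named; a barrier is counted from the reactant at its lowest located minimum. For the saddle point the calculation gives a barrier of 41.3 kcal/mol in electronic energy above the reactant at its lowest located minimum at ωB97M-V/def2-TZVP//B3LYP-D3(BJ)/def2-SVP in the gas phase. The blind forecast of 34.0 kcal/mol for the barrier in electronic energy above the reactant at its lowest located minimum at ωB97M-V/def2-TZVP//B3LYP-D3(BJ)/def2-SVP in the gas phase was 7.3 kcal/mol too low.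

That is one number for this saddle point, and we can quote others. Zero-point energy is the vibrational energy that a molecule keeps in its modes even at absolute zero. With that term included, we reach a barrier of 39.2 kcal/mol in electronic energy with zero-point energy above the reactant at its lowest located minimum at ωB97M-V/def2-TZVP//B3LYP-D3(BJ)/def2-SVP in the gas phase. Moving on, we write a barrier of 39.7 kcal/mol in enthalpy above the reactant at its lowest located minimum at ωB97M-V/def2-TZVP//B3LYP-D3(BJ)/def2-SVP in the gas phase. Next on the board comes a barrier of 37.7 kcal/mol in free energy (harmonic, 1 atm) above the reactant at its lowest located minimum at ωB97M-V/def2-TZVP//B3LYP-D3(BJ)/def2-SVP in the gas phase. Treating the low modes differently, we have a barrier of 38.3 kcal/mol in free energy (low modes after Grimme, 1 atm) above the reactant at its lowest located minimum at ωB97M-V/def2-TZVP//B3LYP-D3(BJ)/def2-SVP in the gas phase. Changing the standard state, we arrive at a barrier of 37.7 kcal/mol in free energy (harmonic, 1 M) above the reactant at its lowest located minimum at ωB97M-V/def2-TZVP//B3LYP-D3(BJ)/def2-SVP in the gas phase. The same change for the other treatment leaves us with a barrier of 38.3 kcal/mol in free energy (low modes after Grimme, 1 M) above the reactant at its lowest located minimum at ωB97M-V/def2-TZVP//B3LYP-D3(BJ)/def2-SVP in the gas phase.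

Now we keep the geometries and change the method. The barrier in electronic energy above the reactant at its lowest located minimum in the gas phase, always with the saddle point and the minima on both sides as optimised at B3LYP-D3(BJ)/def2-SVP, comes to 33.7 kcal/mol at B3LYP-D3(BJ)/def2-SVP, 34.2 kcal/mol at B3LYP/6-31G(d), 41.1 kcal/mol at M06-2X/6-31G(d), 37.9 kcal/mol at ωB97X-D/6-311+G(d,p) and 41.3 kcal/mol at ωB97M-V/def2-TZVP. Let us set these against the geometry's own level. Going from B3LYP-D3(BJ)/def2-SVP to B3LYP/6-31G(d)//B3LYP-D3(BJ)/def2-SVP, in electronic energy in the gas phase, moves the barrier, counted from the reactant at its lowest located minimum, by 0.6 kcal/mol, which counts as about the same. Going from B3LYP-D3(BJ)/def2-SVP to M06-2X/6-31G(d)//B3LYP-D3(BJ)/def2-SVP, in electronic energy in the gas phase, raises the barrier, counted from the reactant at its lowest located minimum, by 7.4 kcal/mol. Going from B3LYP-D3(BJ)/def2-SVP to ωB97X-D/6-311+G(d,p)//B3LYP-D3(BJ)/def2-SVP, in electronic energy in the gas phase, raises the barrier, counted from the reactant at its lowest located minimum, by 4.2 kcal/mol.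

Where does the step lead? The path ends with a 17.3 kcal/mol reaction energy in electronic energy between the minima at the two ends of the path at ωB97M-V/def2-TZVP//B3LYP-D3(BJ)/def2-SVP in the gas phase. The geometry's own level has an 8.4 kcal/mol reaction energy in electronic energy between the minima at the two ends of the path at B3LYP-D3(BJ)/def2-SVP in the gas phase. We also write a 21.7 kcal/mol reaction energy in electronic energy between the separate, relaxed molecules of the two sides at ωB97M-V/def2-TZVP//B3LYP-D3(BJ)/def2-SVP in the gas phase. The blind forecast of 11.0 kcal/mol for the reaction energy in electronic energy between the separate, relaxed molecules of the two sides at ωB97M-V/def2-TZVP//B3LYP-D3(BJ)/def2-SVP in the gas phase was 10.7 kcal/mol too low.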